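What do the drawn structures show? The reactant `C[C:3](=[O:5])[CH2:9]C[OH:7]` is a ketone with a hydroxyl group two carbons from the carbonyl carbon. C3 is that carbonyl carbon; it bears a methyl group and the oxygen O5. C9 is the methylene carbon next to C3 and carries H9. One further methylene group separates C9 from O7, the hydroxyl oxygen, which carries H7. The product `C[C@@H:3]([OH:5])[C@H:9]1C[O:7]1` is one molecule, an alcohol with a three-membered ring of two carbons and O7.

Which bonds change? C9-H9 breaks and C3-H9 forms. O7-H7 breaks and O5-H7 forms. C9-O7 forms and closes the small ring. C3-O5 drops to a single bond. The six reacting atoms make up a ring of six at the saddle point.

What would one expect from the structures alone? The forecaster reasoned that a carbonyl pi bond is traded for a weaker ring bond, so the product should lie above the reactant. It reasoned that the three changes must share one badly matched geometry, so the barrier should be higher still. The forecaster thought a hydride shift between neighbouring carbons should reach its bridge early, so C9-H9 should be only partly stretched. It expected C9-O7 to form late and to be long, since ring closure should need the cation-like carbon that the departing hydride would create. The forecaster concluded that C9-H9 should be further along than C9-O7.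

The saddle point and the energies at ωB97X-D3/def2-TZVP are those of the data set of Grambow, Pattanaik and Green: electronic energies in the gas phase, each side as the set optimised it. The set checked that the motion of the imaginary mode fits the bonds that change and reports no path followed down from the saddle point. Bond orders (Wiberg, IAO basis) and IAO charges are ours, at B3LYP-D3(BJ)/def2-SVP on the set's geometries, as is any energy named at that level.

How long are the five bonds at the saddle point? The calculation gives lengths of 1.19 Å for C3-H9 and 1.98 Å for C9-O7 and 1.43 Å for O5-H7 and 1.77 Å for C9-H9 and 1.09 Å for O7-H7 at the transition state. For the bond to the migrating hydrogen, the forecast of 1.35 Å for C9-H9 is 0.42 Å shorter than the calculated value. For the ring bond, the forecast of 2.05 Å for C9-O7 is 0.07 Å longer than the calculated value and counts as a hit.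

How far has each bond come? For the hydrogen between the two carbons: C9-H9 has made 82% of its change in bond order, and C3-H9 has made 74% of its change in bond order. For the ring closure, C9-O7 has made 36% of its change in bond order. On these two bonds at C9: the blind forecast that C9-H9 would be further along than C9-O7 at the transition state holds: at the transition state, C9-O7 is less advanced than C9-H9.

And the hydrogen between the two oxygens? O5-H7 and O7-H7 are about equally far along at the transition state, and C9-H9 is further along than O7-H7 at the transition state.

What happens to the charge on C9? The calculation gives a charge of -0.31 e on C9 in the reactant and a charge of 0.03 e on C9 at the transition state. On the carbonyl oxygen it gives a charge of -0.41 e on O5 in the reactant and a charge of -0.62 e on O5 at the transition state.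

Where does the saddle point stand between the two sides? On average, the several forming and breaking bonds have made 51% of their change in bond order on average, and this is a central transition state.

How high is the barrier? The calculation gives a barrier above the reactant that comes to 84.3 kcal/mol. On this number, the blind forecast of 78.0 kcal/mol for the barrier lies 6.3 kcal/mol under the calculated value.

How do the two sides compare? The calculation gives a 26.6 kcal/mol reaction energy. For the way back it gives a reverse barrier above the product that comes to 57.7 kcal/mol.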